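`C1CC1[C:4]#[N+:6][O-:9].C[C:3]1=[CH:8]C1`

C4 of `[O-:9][N+:6]#[C:4]C1CC1` carries a cyclopropyl group and is triply bonded to N6, and N6 holds O9. In `C[C:3]1=[CH:8]C1` the double bond between C3 and C8 lies in a three-membered ring closed by a methylene carbon; C3 carries a methyl group and C8 a hydrogen. As drawn, C4-C3 and O9-C8 are the two bonds that form, C4-N6 drops to a double bond, and C3-C8 drops to a single bond. A five-membered ring closes, and the three-membered ring stays fused to it in the product.

As drawn, from left to right, this step is a 1,3-dipolar cycloaddition of a nitrile oxide to an alkene.

The forecaster reasoned that the linear dipole would need only slight bending. It reasoned that the carbons of the ring double bond should rehybridize easily toward tetrahedral geometry, and that the distortion penalty should be small. The forecaster expected a high-lying occupied orbital of the alkene to interact well with the dipole. A barrier well beneath that of a nitrile oxide adding to a simple open alkene was expected. The reaction energy was expected to be strongly negative. The forecaster reasoned that two pi bonds would be exchanged for two sigma bonds, and that the dipole would lose its charge separation. It reasoned that saturating the three-membered ring should release further energy, and that the fused rings should temper that gain slightly.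

Energies are given in electronic energy at ωB97M-V/def2-TZVP//B3LYP-D3(BJ)/def2-SVP in the gas phase, unless something else is named, and a barrier is counted from the separated molecules. The calculation finds an 11.8 kcal/mol barrier in electronic energy above the separated molecules at ωB97M-V/def2-TZVP//B3LYP-D3(BJ)/def2-SVP in the gas phase. The blind forecast of 6.0 kcal/mol for the barrier in electronic energy above the separated molecules at ωB97M-V/def2-TZVP//B3LYP-D3(BJ)/def2-SVP in the gas phase lies 5.8 kcal/mol under the calculated value.

Now the whole step. From the two reactants to `C[C@@]12C[C@@H]1ON=C2C1CC1`, the computed result is a -72.7 kcal/mol reaction energy in electronic energy between the separate, relaxed molecules of the two sides at ωB97M-V/def2-TZVP//B3LYP-D3(BJ)/def2-SVP in the gas phase. The blind forecast of -62.0 kcal/mol for the reaction energy in electronic energy between the separate, relaxed molecules of the two sides at ωB97M-V/def2-TZVP//B3LYP-D3(BJ)/def2-SVP in the gas phase lies 10.7 kcal/mol over the calculated value.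

Back at the saddle point, the number quoted as the barrier depends on the kind of energy. Zero-point energy is the vibrational energy that a molecule keeps even in its lowest vibrational state. With this term included, the saddle point stands at a 12.7 kcal/mol barrier in electronic energy with zero-point energy above the separated molecules at ωB97M-V/def2-TZVP//B3LYP-D3(BJ)/def2-SVP in the gas phase. Enthalpy comes next, with a 12.1 kcal/mol barrier in enthalpy above the separated molecules at ωB97M-V/def2-TZVP//B3LYP-D3(BJ)/def2-SVP in the gas phase. The step to free energy brings a 25.2 kcal/mol barrier in free energy (harmonic, 1 atm) above the separated molecules at ωB97M-V/def2-TZVP//B3LYP-D3(BJ)/def2-SVP in the gas phase. A different treatment of the low modes gives a 25.6 kcal/mol barrier in free energy (low modes after Grimme, 1 atm) above the separated molecules at ωB97M-V/def2-TZVP//B3LYP-D3(BJ)/def2-SVP in the gas phase. The other standard state leads to a 23.3 kcal/mol barrier in free energy (harmonic, 1 M) above the separated molecules at ωB97M-V/def2-TZVP//B3LYP-D3(BJ)/def2-SVP in the gas phase, and with the low modes treated as before to a 23.7 kcal/mol barrier in free energy (low modes after Grimme, 1 M) above the separated molecules at ωB97M-V/def2-TZVP//B3LYP-D3(BJ)/def2-SVP in the gas phase.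

The geometries can stay fixed while the electronic method is exchanged. On the geometries optimised at B3LYP-D3(BJ)/def2-SVP, the saddle point's and those of the minima on both sides, the barrier in electronic energy above the separated molecules in the gas phase comes to 7.8 kcal/mol at B3LYP-D3(BJ)/def2-SVP, 10.3 kcal/mol at B3LYP-D3(BJ)/def2-TZVP, 11.2 kcal/mol at M06-2X/6-31G(d), 10.4 kcal/mol at PBE0-D3(BJ)/def2-TZVP and 11.8 kcal/mol at ωB97M-V/def2-TZVP. Staying with one functional, set against B3LYP-D3(BJ)/def2-SVP, B3LYP-D3(BJ)/def2-TZVP//B3LYP-D3(BJ)/def2-SVP raises the barrier, counted from the separated molecules, by 2.6 kcal/mol, both in electronic energy in the gas phase. Two other functionals complete the comparison: set against B3LYP-D3(BJ)/def2-SVP, M06-2X/6-31G(d)//B3LYP-D3(BJ)/def2-SVP raises the barrier, counted from the separated molecules, by 3.4 kcal/mol, both in electronic energy in the gas phase, and set against B3LYP-D3(BJ)/def2-SVP, PBE0-D3(BJ)/def2-TZVP//B3LYP-D3(BJ)/def2-SVP raises the barrier, counted from the separated molecules, by 2.6 kcal/mol, both in electronic energy in the gas phase.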